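I start at the reactant end of the path, with the structures as drawn. Here is the step: `COC(=O)c1ccc([S@@:2](=O)[O:9][CH2:4][CH:7]=[CH2:5])cc1>>COC(=O)c1ccc([S@:2](=O)([CH2:5][CH:7]=[CH2:4])=[O:9])cc1`. The step drawn here, read from left to right, is a [2,3] rearrangement of an allyl sulfinate to an allyl sulfone.

I read the left side. S2 is the sulfur. It carries three groups: the benzene ring, an unlabelled oxo oxygen and O9. The ring bears an ester group opposite the sulfur. That group has no label on its atoms, so I set it aside. O9 is singly bonded to S2 and singly bonded to C4. C4 is a methylene carbon. C7 is the middle carbon of the chain. C5 is a terminal methylene, double-bonded to C7.

Now the right side. S2 still carries the ring and the oxo oxygen. O9 is now a second oxo oxygen, double-bonded to S2. C5 is bonded to S2. The double bond of the chain now lies between C7 and C4. C4 is the terminal methylene here.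

I count what has to happen. One bond forms: C5-S2. One bond breaks: C4-O9. C5-C7 drops to a single bond. C7-C4 rises to a double bond. O9-S2 rises to a double bond. I commit to that map. The reacting atoms S2, O9, C4, C7 and C5 form a ring of five atoms at the transition state.

I need my terms fixed now. What follows is electronic energy at B3LYP-D3(BJ)/def2-SVP in the gas phase wherever nothing else is named, with each barrier counted from the minimum at the reactant end of the path. For the bonds, the bond orders are of Wiberg's kind, in the IAO basis.

I look at the gap between C5 and S2, and at the link between C4 and O9. There, 2% into the stretch of the path in which the bonds change, the electronic energy at B3LYP-D3(BJ)/def2-SVP in the gas phase stands at 17.6 kcal/mol above the minimum at the reactant end of the path; C5-S2 is 2.70 Å long (bond order 0.04), C4-O9 is 1.53 Å long (0.87).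

I record the shape of the profile: the path runs in one stage. How high is the saddle point? The calculation gives a barrier of 33.3 kcal/mol in electronic energy above the minimum at the reactant end of the path at B3LYP-D3(BJ)/def2-SVP in the gas phase. Beside it stands a barrier of 34.8 kcal/mol in electronic energy above the minimum at the reactant end of the path at ωB97M-V/def2-TZVP//B3LYP-D3(BJ)/def2-SVP in the gas phase.

Where does the transition state lie? The transition state lies at 37% of the stretch of the path in which the bonds change. I take the position by the bonds too: judged by how far the bond changes have come at the transition state, 46% on average (under 40% early, over 60% late), the transition state is central; the per cent of the stretch says where it lies on the way, which is another measure.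

Do C5-S2 and C4-O9 change together or one after the other? Along the path C4-O9 changes before C5-S2. I put figures on each bond in turn. C4-O9 reaches half of its change at 30% of the stretch of the path in which the bonds change, and C5-S2 reaches half of its change at 55% of that stretch.

I return to C5 and S2, then to C4 and O9. Here, 75% into the stretch of the path in which the bonds change, the electronic energy at B3LYP-D3(BJ)/def2-SVP in the gas phase stands at 23.3 kcal/mol above the minimum at the reactant end of the path; C5-S2 is 2.19 Å long (bond order 0.52), C4-O9 is 2.47 Å long (0.08).

The point at 75% of that stretch is not the path's end: its energy stands 21.5 kcal/mol above the minimum at the product end of the path. The step carries a 1.8 kcal/mol reaction energy in electronic energy between the minima at the two ends of the path at B3LYP-D3(BJ)/def2-SVP in the gas phase. The def2-SVP basis is too small for the bonds of oxidised sulfur. On the same geometries the more reliable ωB97M-V/def2-TZVP gives this step a reaction energy of -12.0 kcal/mol. In electronic energy the step is therefore downhill, not uphill.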